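`CO[C:4]1=[C:6](C2CCC2)[CH2:1][S:7](=O)(=O)[CH2:8]1`

A methoxy group sits on C4 and a cyclobutyl group on C6, the two ends of the one carbon-carbon double bond in the ring. The methylene carbon C1 stands next to C6, and the methylene carbon C8 stands next to C4. Both methylene carbons are bonded to S7, which carries two oxygens as a sulfonyl group. The ring has five members: C1, C6, C4, C8 and S7. The step as drawn is `CO[C:4]1=[C:6](C2CCC2)[CH2:1][S:7](=O)(=O)[CH2:8]1>>CO[C:4]([C:6](C1CCC1)=[CH2:1])=[CH2:8].O=[S:7]=O`.

What leaves the ring? S7 departs with both of its oxygens as a separate molecule, sulfur dioxide, `O=[S:7]=O`. It has two carbon neighbours on the left of the arrow and none on the right, so C1-S7 and C8-S7 both break. The sulfur-oxygen bonds stay as they are, drawn double on both sides.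

What becomes of the four carbons left behind? They remain linked in the same row, C1, C6, C4, C8, now as an open chain, the diene `C=C(OC)C(=C)C1CCC1`. No new link between atoms forms, since every carbon-carbon connection of the diene is already present in the ring. Only the double bonds are redrawn: the single one between the two substituted carbons gives way to two, one at each methylene end.

Where do the groups end up? The methoxy group stays on C4 and the cyclobutyl group stays on C6, so they occupy the two inner carbons of the diene, side by side. C1 and C8 become its bare methylene ends, each with the two hydrogens it had in the ring. None of the bonds of the four-membered cyclobutyl ring changes, and the methoxy group keeps its bond to C4.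

How high is the pass that leads from the ring to the two products?

No structure was relaxed in a solvent: each number there rests on single points at the gas-phase geometries and is set against the gas phase; energies are electronic, at B3LYP-D3(BJ)/def2-SVP, the barrier counted from the minimum at the reactant end of the path; 0.5 kcal/mol or less counts as about the same. The calculation finds a barrier of 16.8 kcal/mol in the gas phase.

Acetonitrile raises the barrier by 0.6 kcal/mol in the conductor-like model and raises it by 0.8 kcal/mol in SMD. Toluene raises the barrier by 0.5 kcal/mol in the conductor-like model and raises it by 0.8 kcal/mol in SMD: the first counts as about the same as in the gas phase. Between the two solvents in the conductor-like model the barrier differs by 0.1 kcal/mol, which counts as about the same.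

The charges are IAO charges. The labelled atoms are the ring atoms C1, C4, C6, C8 and S7 as drawn: at them C1-S7 and C8-S7 break, C1-C6 and C4-C8 each rise to a double bond, and C6-C4 drops to a single bond. Signs aside, the labelled atoms bear 0.53 e less charge at the transition state than at the reactant end of the path. In every 100 steps computed alike whose labelled atoms bear over 0.10 e less charge, signs aside, at the transition state, acetonitrile in the conductor-like model lowers the barrier in 31, raises it in 34 and leaves it about the same in 35: this step belongs to the 34 with the higher barrier; in SMD acetonitrile raises this step's barrier. With the geometries unchanged, a better level, ωB97M-V/def2-TZVP, gives this step a gas-phase barrier of 30.8 kcal/mol.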